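`C[n:8]1[n:4][n:5][c:7](CC(F)(F)F)[n:3]1`

What sits on the reacting atoms as drawn? The ring holds four nitrogens and one carbon, with a methyl group on N8 and a trifluoroethyl group on C7, and the ring atoms N3, N4 and N5 carry no group: `C[n:8]1[n:4][n:5][c:7](CC(F)(F)F)[n:3]1>>C[N-:8][N+:3]#[C:7]CC(F)(F)F.[N:4]#[N:5]`. As drawn, from left to right, this step is a loss of dinitrogen from a 2,5-disubstituted tetrazole to a nitrile imine. Two bonds have to break, C7-N5 and N8-N4. N4 and N5 leave as dinitrogen, while the other product keeps C7, N3 and N8 in an open chain, with a positive formal charge on N3 and a negative one on N8.

What could be said from these drawings alone? The forecaster reasoned that the ring would have to give up its delocalization before the stabilization of dinitrogen was felt. It thought the methyl group on N8 would help slightly by stabilizing the negative end, a mistaken premise, since methyl is a weak electron donor rather than an acceptor. The forecaster judged that the trifluoroethyl group would have a small effect, since it would not conjugate with the ring or the dipole. Neither group was expected to supply the stabilization that aryl groups could. For the products, the forecaster reasoned that the stability of dinitrogen would be outweighed by the lost delocalization and the intrinsic energy of the nitrile imine. It expected the products to lie above the reactant.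

Two things need settling: how tall the saddle point stands, and where the path ends. A height means nothing until its terms are fixed. Energies are given in electronic energy at ωB97M-V/def2-TZVP//B3LYP-D3(BJ)/def2-SVP in the gas phase, unless something else is named, and a barrier is counted from the reactant at its lowest located minimum. For this step the calculation finds a 52.4 kcal/mol barrier in electronic energy above the reactant at its lowest located minimum at ωB97M-V/def2-TZVP//B3LYP-D3(BJ)/def2-SVP in the gas phase. The blind forecast of 43.0 kcal/mol for the barrier in electronic energy above the reactant at its lowest located minimum at ωB97M-V/def2-TZVP//B3LYP-D3(BJ)/def2-SVP in the gas phase came out 9.4 kcal/mol too low.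

How much of that figure belongs to the method? Keeping the structures of the saddle point and of the minima on both sides as B3LYP-D3(BJ)/def2-SVP gave them, the barrier in electronic energy above the reactant at its lowest located minimum in the gas phase is 45.1 kcal/mol at B3LYP-D3(BJ)/def2-SVP, 53.8 kcal/mol at M06-2X/6-31G(d), 56.0 kcal/mol at ωB97X-D/def2-SVP, 52.7 kcal/mol at ωB97X-D/def2-TZVP and 52.4 kcal/mol at ωB97M-V/def2-TZVP. The sceptic next asks how far each of these lies from the level that supplied the geometries. Taking them one at a time, in electronic energy in the gas phase, the change from B3LYP-D3(BJ)/def2-SVP to M06-2X/6-31G(d)//B3LYP-D3(BJ)/def2-SVP raises the barrier, counted from the reactant at its lowest located minimum, by 8.8 kcal/mol. Next, in electronic energy in the gas phase, the change from B3LYP-D3(BJ)/def2-SVP to ωB97X-D/def2-SVP//B3LYP-D3(BJ)/def2-SVP raises the barrier, counted from the reactant at its lowest located minimum, by 10.9 kcal/mol. In the remaining case, in electronic energy in the gas phase, the change from B3LYP-D3(BJ)/def2-SVP to ωB97X-D/def2-TZVP//B3LYP-D3(BJ)/def2-SVP raises the barrier, counted from the reactant at its lowest located minimum, by 7.6 kcal/mol.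

What does a surrounding solvent do to the barrier? Two solvents were tried, each with two continuum models. For the first, going from the gas phase to a conductor-like polarizable continuum model of toluene at B3LYP-D3(BJ)/def2-SVP, in electronic energy, raises the barrier, counted from the reactant at its lowest located minimum, by 1.9 kcal/mol. With its other model, going from the gas phase to the SMD (solvation model based on density) continuum model of toluene at B3LYP-D3(BJ)/def2-SVP, in electronic energy, raises the barrier, counted from the reactant at its lowest located minimum, by 2.3 kcal/mol. For the second solvent, going from the gas phase to a conductor-like polarizable continuum model of acetonitrile at B3LYP-D3(BJ)/def2-SVP, in electronic energy, raises the barrier, counted from the reactant at its lowest located minimum, by 3.4 kcal/mol. Once more with the other model, going from the gas phase to the SMD (solvation model based on density) continuum model of acetonitrile at B3LYP-D3(BJ)/def2-SVP, in electronic energy, raises the barrier, counted from the reactant at its lowest located minimum, by 4.1 kcal/mol.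

Where does the step lead? The step has a reaction energy of 26.2 kcal/mol in electronic energy between the minima at the two ends of the path at ωB97M-V/def2-TZVP//B3LYP-D3(BJ)/def2-SVP in the gas phase. The same minima show a reaction energy of 24.7 kcal/mol in electronic energy between the minima at the two ends of the path at B3LYP-D3(BJ)/def2-SVP in the gas phase. The step also shows a reaction energy of 28.1 kcal/mol in electronic energy between the separate, relaxed molecules of the two sides at ωB97M-V/def2-TZVP//B3LYP-D3(BJ)/def2-SVP in the gas phase. The blind forecast of 22.0 kcal/mol for the reaction energy in electronic energy between the separate, relaxed molecules of the two sides at ωB97M-V/def2-TZVP//B3LYP-D3(BJ)/def2-SVP in the gas phase came out 6.1 kcal/mol too low.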